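How high is the barrier of the step `COC[C@H:8](C)[OH:6].CC/[CH:3]=[N:7]/C>>COC[C:8](C)=[O:6].CC[CH2:3][NH:7]C`, and how does the quoted number depend on the level of theory and the medium?

In the alcohol, C8 carries a methyl group, a methoxymethyl group, the hydrogen H8 and the oxygen O6, and O6 bears H6. In the imine, C3 carries an ethyl group and one hydrogen, and a double bond joins it to N7, which carries a methyl group. H8-C8 and O6-H6 break, and H8-C3 and H6-N7 form. C8-O6 rises to a double bond and C3-N7 drops to a single bond. As drawn, from left to right, this step is an uncatalysed transfer of two hydrogens from an alcohol to an imine.

The forecaster reasoned that no catalyst would polarize either partner. The forecaster pictured both hydrogens moving in a single cyclic transition state. The forecaster thought that a double shift of this kind would be intrinsically expensive. The forecaster judged that the imine nitrogen would be a reasonably good proton acceptor. The forecaster reasoned that turning the alcohol into the ketone would cost energy. The forecaster expected saturation of the carbon-nitrogen double bond to release somewhat more. The forecaster argued that a carbon-nitrogen double bond would be weaker than a carbon-oxygen double bond. The forecaster concluded that the step should run downhill.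

The answer needs a convention. Here the level is ωB97M-V/def2-TZVP//B3LYP-D3(BJ)/def2-SVP in the gas phase, energies are told in electronic energy and a barrier is measured from the separated molecules, save where something else is named. The calculation gives a 30.6 kcal/mol barrier in electronic energy above the separated molecules at ωB97M-V/def2-TZVP//B3LYP-D3(BJ)/def2-SVP in the gas phase. As to the height of the saddle point, the blind forecast of 38.0 kcal/mol for the barrier in electronic energy above the separated molecules at ωB97M-V/def2-TZVP//B3LYP-D3(BJ)/def2-SVP in the gas phase lies 7.4 kcal/mol over the calculated value.

The same number depends on the level applied. Level after level on the same structures (the saddle point and the minima on both sides, from B3LYP-D3(BJ)/def2-SVP), the barrier in electronic energy above the separated molecules in the gas phase reads 20.6 kcal/mol at B3LYP-D3(BJ)/def2-SVP, 23.4 kcal/mol at PBE0-D3(BJ)/def2-TZVP, 27.6 kcal/mol at ωB97X-D/6-311+G(d,p), 24.1 kcal/mol at ωB97X-D/def2-SVP and 30.6 kcal/mol at ωB97M-V/def2-TZVP. The level of the geometry then serves as the reference for three shifts. In the opening comparison, set against B3LYP-D3(BJ)/def2-SVP, PBE0-D3(BJ)/def2-TZVP//B3LYP-D3(BJ)/def2-SVP raises the barrier, counted from the separated molecules, by 2.8 kcal/mol; both barriers are in electronic energy in the gas phase. Keeping that reference, set against B3LYP-D3(BJ)/def2-SVP, ωB97X-D/6-311+G(d,p)//B3LYP-D3(BJ)/def2-SVP raises the barrier, counted from the separated molecules, by 7.0 kcal/mol; both barriers are in electronic energy in the gas phase. In the remaining comparison, set against B3LYP-D3(BJ)/def2-SVP, ωB97X-D/def2-SVP//B3LYP-D3(BJ)/def2-SVP raises the barrier, counted from the separated molecules, by 3.5 kcal/mol; both barriers are in electronic energy in the gas phase.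

The continuum media come last, and there are four of them. With the first, going from the gas phase to a conductor-like polarizable continuum model of acetonitrile at B3LYP-D3(BJ)/def2-SVP, in electronic energy, moves the barrier, counted from the separated molecules, by 0.1 kcal/mol: the two values count as about the same. With the second, going from the gas phase to the SMD (solvation model based on density) continuum model of acetonitrile at B3LYP-D3(BJ)/def2-SVP, in electronic energy, moves the barrier, counted from the separated molecules, by 0.6 kcal/mol: the two values count as about the same. With the third, going from the gas phase to a conductor-like polarizable continuum model of toluene at B3LYP-D3(BJ)/def2-SVP, in electronic energy, moves the barrier, counted from the separated molecules, by 0.1 kcal/mol: the two values count as about the same. With the fourth, going from the gas phase to the SMD (solvation model based on density) continuum model of toluene at B3LYP-D3(BJ)/def2-SVP, in electronic energy, moves the barrier, counted from the separated molecules, by 0.6 kcal/mol: the two values count as about the same.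

The step ends with a reaction energy that comes to -2.4 kcal/mol in electronic energy between the minima at the two ends of the path at ωB97M-V/def2-TZVP//B3LYP-D3(BJ)/def2-SVP in the gas phase. The geometry's own level shows a reaction energy that comes to -2.1 kcal/mol in electronic energy between the minima at the two ends of the path at B3LYP-D3(BJ)/def2-SVP in the gas phase. The separated molecules show a reaction energy that comes to -3.5 kcal/mol in electronic energy between the separate, relaxed molecules of the two sides at ωB97M-V/def2-TZVP//B3LYP-D3(BJ)/def2-SVP in the gas phase. The blind forecast of -5.0 kcal/mol for the reaction energy in electronic energy between the separate, relaxed molecules of the two sides at ωB97M-V/def2-TZVP//B3LYP-D3(BJ)/def2-SVP in the gas phase lies 1.5 kcal/mol under the calculated value and counts as a hit.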